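What is the barrier of the step below, and which number does that phrase stand for?

The reaction as drawn is `CCOC(=O)[C:4]#[N+:1][S-:9].C[N:6]=[CH2:8]>>CCOC(=O)[C:4]1=[N:1][S:9][N:6](C)[CH2:8]1`. In `CCOC(=O)[C:4]#[N+:1][S-:9]` the ethyl ester group sits directly on C4, and C4 is triply bonded to N1. N1 carries the formal positive charge, and S9, the terminal atom joined to N1, carries the formal negative charge. In `[CH2:8]=[N:6]C` a methyl group sits on N6, and C8 is a methylene end, double-bonded to N6. Two bonds form. C4-C8 joins the carbon bearing the ester group to the methylene end, and S9-N6 joins sulfur to the nitrogen bearing the methyl group. C8-N6 drops to a single bond, and C4-N1 is drawn as a double bond on the product side. The product `CCOC(=O)C1=NSN(C)C1` holds a five-membered ring, with the ester group on a ring carbon and the methyl group on a ring nitrogen.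

As drawn, from left to right, this step is a 1,3-dipolar cycloaddition of a nitrile sulfide to an imine. This way round is one of two ways in which these two partners could add; calculation alone does not settle which way such partners take in an experiment.

Two questions are open. How high is the saddle point on the way to this ring? And how does that height read at other levels, on the same structures?

An energy needs a convention before it means anything: unless something else is named, barriers are counted from the separated molecules and given in electronic energy, in the gas phase, at ωB97M-V/def2-TZVP//B3LYP-D3(BJ)/def2-SVP. On this footing the calculation arrives at a barrier of 13.2 kcal/mol in electronic energy above the separated molecules at ωB97M-V/def2-TZVP//B3LYP-D3(BJ)/def2-SVP in the gas phase.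

What happens when the geometries stay fixed and only the energy evaluation is exchanged? One set of structures, the saddle point and the minima on both sides as optimised at B3LYP-D3(BJ)/def2-SVP, gives a barrier in electronic energy above the separated molecules in the gas phase of 7.8 kcal/mol at B3LYP-D3(BJ)/def2-SVP, 12.1 kcal/mol at M06-2X/6-31G(d), 14.4 kcal/mol at M06-2X/def2-TZVP, 6.9 kcal/mol at PBE0-D3(BJ)/def2-SVP and 13.2 kcal/mol at ωB97M-V/def2-TZVP.

Each of the other levels can now be set against the level of the geometry, one at a time. From B3LYP-D3(BJ)/def2-SVP to M06-2X/6-31G(d)//B3LYP-D3(BJ)/def2-SVP the barrier, counted from the separated molecules, rises by 4.3 kcal/mol; both barriers are in electronic energy in the gas phase. Next, from B3LYP-D3(BJ)/def2-SVP to M06-2X/def2-TZVP//B3LYP-D3(BJ)/def2-SVP the barrier, counted from the separated molecules, rises by 6.6 kcal/mol; both barriers are in electronic energy in the gas phase. Finally, from B3LYP-D3(BJ)/def2-SVP to PBE0-D3(BJ)/def2-SVP//B3LYP-D3(BJ)/def2-SVP the barrier, counted from the separated molecules, moves by 0.9 kcal/mol: the two values count as about the same; both barriers are in electronic energy in the gas phase.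

Where does the step lead?

The step shows a -42.2 kcal/mol reaction energy in electronic energy between the minima at the two ends of the path at ωB97M-V/def2-TZVP//B3LYP-D3(BJ)/def2-SVP in the gas phase.

It also shows a -29.4 kcal/mol reaction energy in electronic energy between the minima at the two ends of the path at B3LYP-D3(BJ)/def2-SVP in the gas phase.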